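`Cc1cc(C)n(Cc2ccc(C(=O)N(C[CH:3]=[CH2:4])c3c(Cl)cc(Br)c[c:2]3)o2)n1`

How much does it cost the radical carbon C2 to reach C4, the terminal carbon of the allyl group on the neighbouring nitrogen? The reaction as drawn is `Cc1cc(C)n(Cc2ccc(C(=O)N(C[CH:3]=[CH2:4])c3c(Cl)cc(Br)c[c:2]3)o2)n1>>Cc1cc(C)n(Cc2ccc(C(=O)N3C[CH:3][CH2:4][c:2]4cc(Br)cc(Cl)c43)o2)n1`. The change drawn is a closure of a six-membered ring by an aryl radical at an allyl group.

What has to be known about the structures? In the reactant, C2 is a carbon of the benzene ring and carries the unpaired electron. Next to it stands the ring carbon bonded to the amide nitrogen. Chlorine sits on the other neighbour of that ring carbon, and bromine sits opposite it. The nitrogen also bears the allyl group and a carbonyl group on a furan ring, which carries a dimethylpyrazole ring on a methylene link. C3 and C4 are joined by the double bond of the allyl group.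

Which bonds change? C4-C2 forms, and C4-C3 falls to a single bond. In the product, C3 carries the unpaired electron.

So two questions come before any energy. How close are C4 and C2 at the transition state, and how does the double bond look there? The calculation returns C4-C2 at 2.35 Å at the saddle, with C4-C3 at 1.34 Å at the saddle point. For comparison, the same bond shows C4-C3 of length 1.32 Å at the path's start, and C4-C3 measuring 1.49 Å at the product end of the path. The other bond shows C4-C2 at 1.51 Å at the end of the path.

Now the energies, and what they mean: the measure is gas-phase free energy (low modes after Grimme, 1 atm and 298 K), from the minimum on the reactant side. The neural network potential OrbMol v2 produced both geometries and energies. How high is the climb? The closure costs a 4.3 kcal/mol barrier. And where does the step finish? It closes with a reaction energy that comes to -38.5 kcal/mol from the first minimum to the last. The path was followed from one initial conformer. The potential was fitted to ωB97M-V/def2-TZVPD.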